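`COC[N:4]=[N+:2]=[N-:3].CCO[C:1](C)=[CH2:7]`

What has to be known before anything in this series can be judged? One position varies, the group on C1, and four groups are tried there: ethoxy, acetamido, cyclopropyl and methoxymethyl. The rest of each reaction is drawn alike. Before asking what those groups do, a careful reader wants to see what they are attached to, and the ethoxy member serves as the specimen, with its reacting atoms labelled: `COC[N:4]=[N+:2]=[N-:3].CCO[C:1](C)=[CH2:7]>>CCO[C@:1]1(C)[N:4](COC)[N:2]=[N:3][CH2:7]1`.

The azide `COC[N:4]=[N+:2]=[N-:3]` is the partner in all four members. It carries a methoxymethyl group of its own on N4, and that group is a constant, a different thing from the group on C1. The alkene of the ethoxy member is `CCO[C:1](C)=[CH2:7]`. Its C1 is doubly bonded to C7, a methylene end, and C1 also bears a methyl group and the group that varies.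

What do the four members share? In every member two bonds form, N4-C1 and N3-C7. The reacting atoms N4, N2, N3, C7 and C1 make a ring of five atoms at the transition state, and the same ring stands in the product, here `CCO[C@@:1]1(C)[CH2:7][N:3]=[N:2][N:4]1COC`. As drawn, N4-N2 drops to a single bond and C1-C7 drops to a single bond. C1 ends up with four single bonds: to N4, to C7, to the methyl group and to the varied group.

What differs, then, and where does it sit? The change stands directly on C1, one of the reacting atoms, while C7 carries hydrogens alone in every member. The atom that joins the group to C1 sorts the members into two pairs. In the ethoxy member that atom is an oxygen, and in the acetamido member it is a nitrogen that also bears a hydrogen and a carbonyl carbon. In the cyclopropyl member it is a carbon of a three-membered ring, and in the methoxymethyl member it is a methylene carbon with an oxygen on it. The drawings supply atoms and connections and stop there. Do the two pairs mean anything for the energy of the reaction? Do the four groups separate at all?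

Answering that takes a barrier for each member, and the terms of the comparison have to be fixed beforehand: energies are given in electronic energy at ωB97M-V/def2-TZVP//B3LYP-D3(BJ)/def2-SVP in the gas phase and a barrier is counted from the complex of the two partners, unless something else is named. In rising order of the barrier in electronic energy above the complex of the two partners at ωB97M-V/def2-TZVP//B3LYP-D3(BJ)/def2-SVP in the gas phase: the acetamido member, 24.8 kcal/mol, and the methoxymethyl member, 24.9 kcal/mol, and the cyclopropyl member, 25.1 kcal/mol, and the ethoxy member, 25.8 kcal/mol, about the same. The whole spread comes to a range of 1.0 kcal/mol between the lowest and the highest value of the barrier in electronic energy above the complex of the two partners at ωB97M-V/def2-TZVP//B3LYP-D3(BJ)/def2-SVP in the gas phase in the series. Does a second way of computing the same energy give another spread? The calculation arrives at a range of 1.3 kcal/mol between the lowest and the highest value of the barrier in electronic energy above the complex of the two partners at B3LYP-D3(BJ)/def2-SVP in the gas phase in the series.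

A single height per member is a thin basis for any judgement. Which other quantity changes from member to member along with the barrier? One quantity at a time is the safe way to ask, and the energy between the two ends of the path comes next. In rising order of the reaction energy in electronic energy between the minima at the two ends of the path at ωB97M-V/def2-TZVP//B3LYP-D3(BJ)/def2-SVP in the gas phase: the acetamido member, -26.9 kcal/mol; the cyclopropyl member, -24.2 kcal/mol, and the methoxymethyl member, -23.9 kcal/mol, about the same; the ethoxy member, -22.0 kcal/mol.

The next thing to know is what the bonds are doing at the saddle point, and a definition is needed for that as well. The bond orders are of Wiberg's kind, in the IAO basis, at B3LYP-D3(BJ)/def2-SVP. Where on the path does the saddle point lie? The transition state is early in all four members. Do the two new bonds change evenly, and does the answer differ between the members? In rising order of the synchronicity at the transition state: the ethoxy member, 0.70; the acetamido member, 0.78; the cyclopropyl member, 0.85, and the methoxymethyl member, 0.88, about the same.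

That scale compresses two bonds into one figure, and a sceptic wants the bonds themselves. Take the ethoxy member on its own. Which of its two new bonds has come further? At the transition state of the ethoxy member, N4-C1 is less advanced than N3-C7. In figures, N4-C1 has made 25% of its change in bond order at the transition state of the ethoxy member, and N3-C7 has made 46% of its change in bond order. What of the other member joined through a heteroatom? Here N4-C1 has made 26% of its change in bond order at the transition state of the acetamido member, and N3-C7 has made 41% of its change in bond order. The pair joined through carbon needs the same check. For the cyclopropyl group, N4-C1 has made 30% of its change in bond order at the transition state of the cyclopropyl member, and N3-C7 has made 40% of its change in bond order. With the methoxymethyl group on C1, N4-C1 has made 31% of its change in bond order at the transition state of the methoxymethyl member, and N3-C7 has made 39% of its change in bond order.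

Percentages of bond order are derived figures, and a plain distance is worth having beside them. What separates N4 from the carbon that bears the varied group? Pair by pair, the question has a direct answer. The pair joined through oxygen or nitrogen shows N4-C1 measuring 2.30 Å at the transition state of the ethoxy member and N4-C1 measuring 2.27 Å at the transition state of the acetamido member. The pair joined through carbon shows N4-C1 measuring 2.21 Å at the transition state of the cyclopropyl member and N4-C1 measuring 2.18 Å at the transition state of the methoxymethyl member.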